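The bonds to track in `FC(F)[C:2]#[N+:8][S-:5].CC[C:6](C1CC1)=[O:9]>>CC[C@:6]1(C2CC2)[S:5][N:8]=[C:2](C(F)F)[O:9]1` are C2-O9 and S5-C6 on the making side, C2-N8 and O9-C6 on the losing side. No bond is cut outright: C2-N8 drops from a triple to a double bond, and O9-C6 drops to a single bond. One partner is `FC(F)[C:2]#[N+:8][S-:5]`: C2 is triple-bonded to N8, N8 carries a formal plus charge, and S5, at the end of the chain, carries a formal minus charge. The other partner is the ketone `CC[C:6](=[O:9])C1CC1`, with C6 double-bonded to O9. What comes out is `CC[C@@]1(C2CC2)OC(C(F)F)=NS1`. As drawn, from left to right, this step is a 1,3-dipolar cycloaddition of a nitrile sulfide to a carbonyl group.

Now the step atom by atom, for my later self. The chain from C2 through N8 to S5 has two open ends, C2 and S5, and the carbonyl group offers two atoms, C6 and O9. The pairing as drawn: O9 goes to C2, and S5 goes to C6. C2-O9 is a new bond, and S5-C6 is a new bond, both in the same step. The ring runs C6, S5, N8, C2, O9 and back to C6. The product as drawn holds a five-membered ring made of two carbons, one nitrogen, one oxygen and one sulfur. The nitrogen-sulfur link is drawn single on both sides, and I give it no change. The formal charges on N8 and S5 are gone in the product.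

Next, what hangs on the reacting atoms. C2 bears a difluoromethyl group, on both sides of the arrow, and in the product C2 is bonded to O9, to N8 and to that group. N8 and S5 carry no substituent of their own, and neither does O9. C6 bears an ethyl group and a cyclopropyl group. In the ketone C6 is a carbonyl carbon with these two groups. In the product C6 holds four different groups: S5, O9, the ethyl group and the cyclopropyl group. The product is drawn with one configuration at that centre.

Energies are electronic, at B3LYP-D3(BJ)/def2-SVP in the gas phase, counted from the complex of the two partners; how far a bond has come means the share made of its change in Wiberg bond order between the path's two ends. The step has a barrier of 14.1 kcal/mol and a reaction energy of -21.3 kcal/mol. The saddle point in numbers: C2-O9 1.88 Å (bond order 0.35) and S5-C6 2.73 Å (bond order 0.28). The 56 steps of its class, computed alike, have a median of 32% for how far the two forming bonds have come at the saddle point, and eight of ten lie between 29% and 34%; here it is 32% on the mean: this step lies inside that span. Of these steps the half with a reaction energy of -23.5 kcal/mol or under has its saddle points at a median of 31%, the other half at 32%: within a point of each other: in this class the two halves do not part; this step is of the less downhill half. From class to class: of the 154 classes computed alike, the third whose median reaction energies are the most downhill (-108.0 kcal/mol to -35.0 kcal/mol) has its classes' saddle points at a median of 26%, the middle third 39%, the third at the uphill end (-10.0 kcal/mol to +38.3 kcal/mol) 51%; this step's class, at -23.5 kcal/mol, is of the middle third; for related steps textbooks know this direction, the more downhill the earlier the saddle point, as the Hammond postulate. On a next step of this step's class allow for 3 points to either side of the class's median: eight of ten or more of its steps lie within that. B3LYP-D3(BJ)/def2-SVP puts this step's reaction energy too high: on the same geometries ωB97M-V/def2-TZVP gives -31.5 kcal/mol. At ωB97M-V/def2-TZVP the median reaction energy for this step's class would be about -36 kcal/mol in place of -23.5 kcal/mol.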